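How high is the barrier when the isopropyl radical meets the substrate, and where does the step end?

The step as drawn is `[C@@H]1(c2c(ccc(c2C)O)[C@@H]2CC[C@]3([C:4](C(=O)[C@@]12C3)=[CH2:6])O)Cn1nnc(-c2ccc(cc2)Cl)c1.C[CH:5]C>>c1(Cl)ccc(cc1)-c1nnn(C[C@H]2c3c(C)c(O)ccc3[C@@H]3CC[C@@]4(C[C@@]32C([C:4]4[CH2:6][CH:5](C)C)=O)O)c1`.

The step is an addition of a carbon radical at the methylene end of an alkene that bears a carbonyl group.

Which bonds change? C5, the radical carbon of the isopropyl radical, bears two methyl groups and one hydrogen. C6 is the methylene carbon of the substrate. The new bond is C6-C5. C6-C4 drops to a single bond, and the product carries its radical centre on C4.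

What stands next to the reacting atoms? C4 is bonded to the carbonyl carbon of the ketone and to a ring carbon that carries a hydroxyl group. C6 carries two hydrogens.

How long is the forming bond at the transition state, and what has become of the double bond there? The optimised structure shows C6-C5 at 2.43 Å at the saddle, beside C6-C4 of length 1.34 Å at the saddle.

What do the two sides of the step give for scale? For the alkene bond, the calculation returns C6-C4 measuring 1.32 Å at the start of the path and C6-C4 at 1.48 Å at the product end. The new bond comes to C6-C5 at 1.55 Å in the path's last minimum.

Now the energy. For what comes next, gas-phase electronic energy is meant, counted from the complex of the two partners.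

OrbMol v2 (a neural network potential) supplied energies and coordinates.

The two partners face a barrier that comes to 5.2 kcal/mol. Just one starting conformer and arrangement of the partners was followed.

And where does the step end? The calculation shows a -29.9 kcal/mol reaction energy between the minima at either end. The potential aims to copy ωB97M-V with def2-TZVPD.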